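The bonds to be made and broken are given by the reaction as drawn, `C(C/N=c1\c(=O)[c:1]([O-:4])c1-c1ccc(C(F)(F)F)cc1)C(C)(C)C.C[CH2:9][Br:6]>>CC(CC/N=c1\c(=O)[c:1](c1-c1ccc(cc1)C(F)(F)F)[O:4][CH2:9]C)(C)C.[Br-:6]`: O4-C9 forms and C9-Br6 breaks. The drawing shows a substitution of halide by an enolate-type oxygen. The substrate is built on a four-membered carbon ring that carries a carbonyl group, an aryl group with a trifluoromethyl substituent, a doubly bonded nitrogen and the negatively charged oxygen. The bromoethane brings a methylene carbon bonded to bromine. In the reactants O4 bears the formal negative charge; in the products that charge stands on Br6, and O4 is bonded to both C1 and C9. How high is the saddle point between these two sides? Which kind of energy does a height refer to, and what zero lies beneath it?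

For the figures below, barriers start from the separated molecules, as gas-phase electronic energy, if nothing else is said. The source of both geometries and energies is OrbMol v2, a neural network potential. On this footing this step has a 13.3 kcal/mol barrier above the separated molecules, in electronic energy. The next kind of energy on hand is free energy. In the treatment of low modes after Grimme, the entropy of each vibration lies between that of a harmonic oscillator and that of a free rotor, closer to the rotor the softer the vibration, while zero-point energy and enthalpy stay harmonic. Free energy (1 atm, 298 K, Grimme's treatment of low modes) instead of electronic energy raises the barrier counted from the separate molecules by 13.1 kcal/mol. That places the step at a 26.4 kcal/mol barrier above the separated molecules, in free energy. The barrier comes from a single initial conformer.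

From where is the barrier counted: from the separate molecules, or from the pair that the two partners form? Counting from the complex of both partners instead of the isolated molecules adds 9.2 kcal/mol to the electronic barrier. Quoted this way, this step has a 22.5 kcal/mol barrier above the two partners' complex, in electronic energy. Beside it stands a 23.9 kcal/mol barrier above the two partners' complex, in free energy. The potential was built to copy ωB97M-V with def2-TZVPD.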